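`C[C:1](=O)[O:3]/[CH:8]=[CH:7]\[C:6](c1ccccn1)=[O:5]>>C[C:1](=O)[O:5]/[C:6](c1ccccn1)=[CH:7]\[CH:8]=[O:3]`

`C[C:1](=O)[O:3]/[CH:8]=[CH:7]\[C:6](C1CC1)=[O:5]>>C[C:1](=O)[O:5]/[C:6](C1CC1)=[CH:7]\[CH:8]=[O:3]`

Each of the two reactions drawn here, read from left to right, is a 1,5-shift of an acyl group between the two oxygens of an enol ester of a 1,3-dicarbonyl compound.

The 2-pyridyl member and the cyclopropyl member differ in one group only, the group on C6. In the 2-pyridyl member that group is a six-membered ring with one nitrogen, attached through the ring carbon next to the nitrogen; in the cyclopropyl member it is a three-membered ring of carbons. Each reactant has an acetyl group whose carbon, C1, is bonded to O3. O3 is bonded to C8, C8 is double-bonded to C7, and C7 is bonded to the ketone carbon C6, which carries O5 as its carbonyl oxygen. O3 and C6 are drawn on the same side of that double bond. In both reactions the acetyl group passes from O3 to O5: O5-C1 forms and O3-C1 breaks. Along the chain, C6-C7 rises to a double bond, C7-C8 drops to a single bond, C8-O3 rises to a double bond and O5-C6 drops to a single bond. C6 itself neither gains nor loses a neighbour, and the changed group stays on it; C6 is next to O5, the atom that takes up the acetyl group. Each product is an enol acetate with the acetyl group on O5, the double bond between C6 and C7, and C8 as an aldehyde carbon with O3 as its oxygen.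

Both members' barriers are counted from the reactant at its lowest located minimum; gaps of 1.0 kcal/mol or less are left uncalled; the energies at both levels rest on the geometries optimised at B3LYP-D3(BJ)/def2-SVP; the numbers compared are electronic energies in the gas phase. The 2-pyridyl member comes to a barrier of 19.5 kcal/mol at M06-2X/def2-TZVP, the cyclopropyl member to one of 18.3 kcal/mol; the gap is 1.2 kcal/mol, and the lower barrier is the cyclopropyl member's. At ωB97M-V/def2-TZVP, the 2-pyridyl member has a barrier of 17.4 kcal/mol and the cyclopropyl member one of 16.2 kcal/mol: the cyclopropyl member has the lower barrier, by 1.2 kcal/mol. From M06-2X/def2-TZVP to ωB97M-V/def2-TZVP the 2-pyridyl member's barrier moves by -2.1 kcal/mol and the cyclopropyl member's by -2.1 kcal/mol; the gap, the cyclopropyl member's barrier less the 2-pyridyl member's, stays at -1.2 kcal/mol: unchanged to the tenth. Taking the counted pairs of the class together, 311 pairs of 235 reactions, 2.3 kcal/mol is the median size of a barrier's move and 0.2 kcal/mol that of a gap's; eight of ten gaps move by 0.4 kcal/mol or less; counted over the 170 pairs whose gap is called at M06-2X/def2-TZVP: the same order at ωB97M-V/def2-TZVP in 158, the other order in none, too close to call in 12; this pair is one of those counted. As for a further pair of this class, what the gap is at M06-2X/def2-TZVP serves as the estimate at ωB97M-V/def2-TZVP, and eight of ten stay within 0.4 kcal/mol of that; against a gap's 0.2 kcal/mol, a barrier's own median move is 2.3 kcal/mol: twice as much or more; what is counted is what the change of level does to a pair's gap, not the error of either level. Here the gap moves by 0.0 kcal/mol, which is within the allowance of 0.4 kcal/mol; the order of the two holds, with the cyclopropyl member the lower at M06-2X/def2-TZVP as at ωB97M-V/def2-TZVP.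

How often such an estimate holds was counted on some computed cases of the class; for further cases it may hold less often.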